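What is the barrier of the step `N#CC[B:4](CC#N)[C@@H:6]1[CH:2]=[CH:9][CH:1]=[CH:7]1>>N#CC[B:4](CC#N)[C@H:2]1[CH:6]=[CH:7][CH:1]=[CH:9]1`, and what does its transition state look like?

The forecaster could see the two drawn structures and the bonds that change, along with the level and medium of the calculation; it could see no number from the calculation at all. On the left, boron B4 has three bonds: two to cyanomethyl groups and one to C6, a carbon of a five-membered ring. That ring runs C6, C2, C9, C1, C7 and back to C6, with double bonds drawn at C2-C9 and C1-C7. On the right, B4 is attached to C2, the ring neighbour of C6, and the double bonds are drawn at C6-C7 and C9-C1. B4-C2 forms and B4-C6 breaks in the same step. C2-C9 and C1-C7 drop to single bonds, while C6-C7 and C9-C1 rise to double bonds.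

The step drawn here, read from left to right, is a [1,5]-sigmatropic shift of a boryl group around a cyclopentadiene ring.

The molecules on the two sides of this step are the same, though atoms have changed places: the step is degenerate.

From these structures the forecaster reasoned toward a bridged transition state. It pictured B4 bound to both C6 and C2 in that structure. It expected the five ring carbons to carry a delocalized system. The forecaster reasoned that the empty orbital on boron would accept density from the ring during the shift. It argued that this acceptance should stabilize the bridged geometry. The forecaster thought that the two cyano groups would pull density from boron through induction. It inferred that the empty orbital would then lie lower in energy and that the barrier should be reduced. The forecaster assumed that each partial bond would be stretched beyond a normal boron-carbon single bond. It expected the two distances to be equal. The forecaster concluded that a step with identical sides should have a central transition state.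

The calculation locates a transition state with a single imaginary frequency of 154i cm-1. Of the stretching of the two forming and breaking bonds in the imaginary mode, B4-C2 makes up 59%.

On the breaking side, the optimised structures have B4-C6 measuring 1.59 Å at the reactant end of the path, and next comes B4-C6 measuring 1.71 Å at the transition state. The forecast of 1.95 Å for B4-C6 was 0.24 Å too long.

The forming side has B4-C2 measuring 1.59 Å at the product end of the path and B4-C2 measuring 1.76 Å at the transition state. The forecast of 1.95 Å for B4-C2 was 0.19 Å too long. B4-C2 at the transition state, 1.76 Å, is longer than B4-C6, 1.71 Å.

For how far the bonds have come, bond orders are Wiberg bond orders in the IAO basis and charges are IAO charges, at B3LYP-D3(BJ)/def2-SVP. The two bonds at boron show a B4-C2 bond order of 0.55 at the transition state and a B4-C6 bond order of 0.62. Around the ring, the same structure shows a C6-C7 bond order of 1.24 and a C9-C1 bond order of 1.43. The ring also has a C2-C9 bond order of 1.29 and a C1-C7 bond order of 1.47. B4-C2 stands at 49% of its change in bond order, and B4-C6 stands at 39% of its change in bond order. On average the two forming and breaking bonds stand at 44% of their change in bond order, with a synchronicity of 0.88 at the transition state. The blind forecast that the transition state would be central holds: the transition state is central.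

Now the energies. Unless something else is named, an energy here is an electronic energy at ωB97M-V/def2-TZVP on geometries from B3LYP-D3(BJ)/def2-SVP in the gas phase, and a barrier is counted from the reactant at its lowest located minimum. The step has a reaction energy of 0.0 kcal/mol in electronic energy between the separate, relaxed molecules of the two sides at ωB97M-V/def2-TZVP//B3LYP-D3(BJ)/def2-SVP in the gas phase. The climb to the transition state comes out as a barrier in electronic energy above the reactant at its lowest located minimum at ωB97M-V/def2-TZVP//B3LYP-D3(BJ)/def2-SVP in the gas phase that comes to 1.4 kcal/mol. The blind forecast of 12.0 kcal/mol for the barrier in electronic energy above the reactant at its lowest located minimum at ωB97M-V/def2-TZVP//B3LYP-D3(BJ)/def2-SVP in the gas phase was 10.6 kcal/mol too high.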